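We start from the reactant side as drawn: a ketene acetal carbon bearing a methoxy group, a terminal methylene and an allylic oxygen, and across that oxygen an allyl unit whose central carbon carries an aldehyde.

`CO[C:6]([O:1][CH2:5][C:2](C=O)=[CH2:9])=[CH2:4]>>CO[C:6](=[O:1])[CH2:4][CH2:9][C:2](C=O)=[CH2:5]`

On the way to the methyl ester, C4-C9 forms and O1-C5 breaks, and the reacting atoms close a ring of six at the transition state, a boat by its shape.

The Wiberg bond orders (IAO basis, at B3LYP-D3(BJ)/def2-SVP) of the bonds that change, each at the reactant end of the path, at the transition state and at the product end: C4-C9 0.00, 0.40, 1.00; O1-C5 0.94, 0.65, 0.00; C6-O1 1.05, 1.25, 1.80; C5-C2 1.00, 1.18, 1.86; C4-C6 1.73, 1.39, 0.97; C2-C9 1.85, 1.43, 1.01.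

The two methylene ends of the drawing meet in C4-C9, and at the saddle point C4-C9 makes up 64% of the stretching of the two forming and breaking bonds in the transition state's imaginary mode (434i cm-1): the largest share.

The IAO charges on the labelled atoms, at B3LYP-D3(BJ)/def2-SVP, in e, again at the reactant end of the path, the transition state and the product end: C4 -0.47, -0.38, -0.28; C6 0.39, 0.46, 0.51; O1 -0.34, -0.39, -0.45; C5 -0.04, -0.07, -0.24; C2 -0.04, -0.15, -0.04; C9 -0.23, -0.20, -0.24.

C2 is the central carbon of the allyl unit, the one that holds the aldehyde group, with the methylene C5 on one side and the methylene C9 on the other. It is drawn with one double bond on either side of the arrow, to C9 in the reactant and to C5 in the product. In the calculation, C2 is more negative at the transition state than at either end of the path: by 0.11 e than at the reactant end, by 0.11 e than at the product end.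

Two of the changing bonds end at that aldehyde-bearing carbon, which we write up beside the ring. Reactant end of the path, transition state, product end: in that order, the sum of the Wiberg orders of the changing bonds that end at one atom: C2 (C5-C2 and C2-C9): 2.85, 2.61, 2.87, the transition state's the lowest of the three.

Lowest at the transition state, by 0.10 or more against both ends, in 95, neither lowest nor highest by that much in 5, highest in 0: that is how the sum of the orders of an atom's changing bonds stands in every 100 labelled atoms, in the steps computed for this set as this one was, that have two or more such bonds and are more negative at the transition state than at either end of the path; C2 is among the 95 with the lowest sum at the transition state.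

For the passage of the allyl unit from O1 to C4, the calculation gives a 22.0 kcal/mol barrier in electronic energy above the reactant at its lowest located minimum at ωB97M-V/def2-TZVP//B3LYP-D3(BJ)/def2-SVP in the gas phase.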